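`C/[C:1](=[CH:4]/[C:8](c1ccc(Br)cc1)=[O:2])[O:9][CH:3]=O`

O2-C3 forms and O9-C3 breaks in the same step: the formyl carbon C3 passes from the oxygen O9 to the oxygen O2. The reaction, `C/[C:1](=[CH:4]/[C:8](c1ccc(Br)cc1)=[O:2])[O:9][CH:3]=O>>C[C:1](/[CH:4]=[C:8](/c1ccc(Br)cc1)[O:2][CH:3]=O)=[O:9]`, has one bond that forms and one that breaks, and four further bonds change their drawn order. The reactant, `C/[C:1](=[CH:4]/[C:8](=[O:2])c1ccc(Br)cc1)[O:9][CH:3]=O`, is a formate ester of an enol. Its reacting skeleton runs from O9 through C1, C4 and C8 to O2. C1 carries a methyl group and O9, and it is double-bonded to C4. C4 bears a single hydrogen and links C1 to C8. C8 carries the para-bromophenyl ring and is double-bonded to O2, which makes it a ketone carbon. O9 is the ester oxygen, joined to C1 and C3, and C3 bears one hydrogen and a doubly bonded oxygen of its own. Along the skeleton, C8-C4 rises to a double bond and C1-O9 rises to a double bond, while O2-C8 drops to a single bond and C4-C1 drops to a single bond. The product, `C[C:1](=[O:9])/[CH:4]=[C:8](\[O:2][CH:3]=O)c1ccc(Br)cc1`, is again a formate ester of an enol, with the ketone and the ester at opposite ends from where they stood in the reactant. The methyl group stays on C1, which is now a ketone carbon double-bonded to O9. C4 keeps its hydrogen and is now double-bonded to C8. The para-bromophenyl ring stays on C8, and C8 now also holds the ester oxygen O2. The formyl group therefore sits next to the ring-bearing carbon in the product, whereas it sat next to the methyl-bearing carbon in the reactant.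

35 reactions that we have computed ourselves make up a card of this reaction's class: each, as drawn, a 1,5-shift of an acyl group between the two oxygens of an enol ester of a 1,3-dicarbonyl compound, each with a path that joins its two ends; all of them start from an enol formate, acetate or other ester formed at the acetyl group of a 1,3-diketone, or an enol acetate formed at the formyl group of a 3-oxoaldehyde, and have 14 to 23 non-hydrogen atoms in all; of this reaction the same holds, and the card was counted without it. A barrier counts from the minimum at the reactant end of the path; all energies are electronic, at ωB97M-V/def2-TZVP//B3LYP-D3(BJ)/def2-SVP in the gas phase. Eight of ten barriers of the card lie between 12.4 kcal/mol and 16.6 kcal/mol; the median, 14.5 kcal/mol, is the estimate for this reaction. Tried on its own members, each left out in turn, the median of the others misses the calculated barrier by 1.1 kcal/mol on the mean; 77% of these estimates lie within two kcal/mol. This reaction's barrier from the calculation itself is 11.7 kcal/mol. That lies under the lower end of the span of the card's middle eight tenths. The estimate is 2.8 kcal/mol too high; this miss is larger than the card's mean error, 1.1 kcal/mol. At the saddle point, O2-C3: between 1.67 Å and 1.78 Å in eight of ten of the card's reactions, 1.75 Å in their median, which is the estimate, 1.67 Å in the calculation, 0.08 Å apart; O9-C3: between 1.68 Å and 1.80 Å in eight of ten of the card's reactions, 1.76 Å in their median, which is the estimate, 1.68 Å in the calculation, 0.08 Å apart. The saddle point is central, judged by how far the bond changes have come.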